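Which bonds change in `C[C:8]#[N+:2][N-:7][C:9](C(F)(F)F)=[C:6](C)[CH3:10]>>C/[CH:8]=[N:2]/[N:7]=[C:9](/C(F)(F)F)[C:6](C)=[CH2:10]`, and what barrier does the calculation give for that change? The reactant `C[C:8]#[N+:2][N-:7][C:9](=[C:6](C)[CH3:10])C(F)(F)F` carries a methyl group on C8, and C8 is triple-bonded to N2. N2 bears the formal positive charge and its neighbour N7 the formal negative charge. N7 is bonded to C9, which bears the trifluoromethyl group and is double-bonded to C6. C6 bears two methyl groups, one of them built on C10, which holds H10. The product is `[CH2:10]=[C:6](C)/[C:9](=[N:7]\[N:2]=[CH:8]\C)C(F)(F)F`. The step drawn here, read from left to right, is a [1,6] shift of hydrogen from a methyl group, cis to the dipole on the far carbon of the vinyl group, to the nitrile carbon of an N-vinyl nitrile imine, giving an azine. This shift is one of two rival steps of this nitrile imine, and this calculation does not show it to beat the other, ring closure to a 4H-pyrazole. H10 leaves C10 and joins C8: H10-C10 breaks and H10-C8 forms. In the product, C8 bears the former H10 and a methyl group, and N2-C8 drops from the triple bond of the reactant to a double bond. C9-N7 rises to a double bond. C6-C9 drops to a single bond. C10-C6 rises to a double bond, and C10 is a methylene end in the product. The product as drawn has no formal charges on N2 or N7. The level is B3LYP-D3(BJ)/def2-SVP throughout, and the kind of energy is electronic; a barrier is counted from the reactant at its lowest located minimum; a solvent model enters by single points alone, on the geometries optimised in the gas phase. The barrier of this step is 22.1 kcal/mol in the gas phase, 20.2 kcal/mol in a conductor-like polarizable continuum model of acetonitrile; the shift with the change of medium is -1.9 kcal/mol. Looking at all 99 counted steps of this class, this change of medium moves the barrier by -0.7 kcal/mol in the median; -1.1 kcal/mol to -0.3 kcal/mol covers eight of ten steps; this step belongs to those counted and lies below that span. Where a further step of this class comes in, the estimate of the barrier in the conductor-like model of acetonitrile is the value in the gas phase less 0.7 kcal/mol, in most cases within 0.4 kcal/mol, the farthest that the span runs from its median; the margin takes up the spread of the shift: how near a continuum model comes to a real solvent is another matter; the margin of this class is larger than half of its median shift (0.4 kcal/mol against 0.7 kcal/mol): in eight of ten counted steps the barrier shifts the same way, by -1.1 kcal/mol at one end and -0.3 kcal/mol at the other, so the class gives the direction and not the size. For the step at hand, 22.1 kcal/mol less 0.7 kcal/mol gives 21.4 kcal/mol, beside 20.2 kcal/mol computed in the conductor-like model of acetonitrile, a distance of 1.2 kcal/mol, outside the margin; had nothing been taken off, 1.9 kcal/mol would lie between the two.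

How often such an estimate holds was counted on some computed cases of the class; for further cases it may hold less often.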